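A: In `C[Se@@:3](=[O:9])[C:4](C)([CH3:8])Cc1ccco1`, selenium Se3 carries a methyl group, the doubly bonded oxygen O9 and the carbon C4. C4 in turn carries a methyl group, a methylene that leads to a furan ring, and C8, a second methyl group that holds H8 among its hydrogens.

B: Follow the bonds from O9: Se3, C4, C8, H8. The two ends of that chain are the atoms to watch. How is the step drawn?

A: In full, it is `C[Se@@:3](=[O:9])[C:4](C)(Cc1ccco1)[CH3:8]>>C[Se:3][OH:9].C[C:4](Cc1ccco1)=[CH2:8]`. The step drawn here, read from left to right, is a selenoxide syn elimination.

B: Which bonds change?

A: H8-O9 forms, H8-C8 breaks and C4-Se3 breaks, and C8-C4 rises to a double bond while Se3-O9 drops to a single bond. The furan ring and its methylene stand unchanged on both sides as drawn, and selenium keeps its methyl group and O9.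

B: Where do the structures of the path come from?

A: The saddle point and the minima on both sides were optimised at B3LYP-D3(BJ)/def2-SVP. Every other level is a single point on those geometries.

B: Then the open questions are these. How high is the barrier at each level, how far apart do the levels put it, and on which side of zero does the reaction energy come out?

A: Unless the sentence names something else, read every energy as electronic energy at B3LYP-D3(BJ)/def2-SVP in the gas phase and every barrier as measured from the reactant at its lowest located minimum. Take the shifts ahead of the barriers themselves, starting from the geometry's own level.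

B: Start with B3LYP/6-31G(d). What does that change do?

A: In the calculation, in electronic energy in the gas phase, the change from B3LYP-D3(BJ)/def2-SVP to B3LYP/6-31G(d)//B3LYP-D3(BJ)/def2-SVP raises the barrier, counted from the reactant at its lowest located minimum, by 1.6 kcal/mol.

B: Keep that basis set and take M06-2X/6-31G(d).

A: On the same structures, in electronic energy in the gas phase, the change from B3LYP-D3(BJ)/def2-SVP to M06-2X/6-31G(d)//B3LYP-D3(BJ)/def2-SVP raises the barrier, counted from the reactant at its lowest located minimum, by 6.7 kcal/mol.

B: The remaining two levels share the basis set of the geometry's own level. What about PBE0-D3(BJ)/def2-SVP?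

A: Here, in electronic energy in the gas phase, the change from B3LYP-D3(BJ)/def2-SVP to PBE0-D3(BJ)/def2-SVP//B3LYP-D3(BJ)/def2-SVP raises the barrier, counted from the reactant at its lowest located minimum, by 1.8 kcal/mol.

B: And ωB97X-D/def2-SVP?

A: For that one, in electronic energy in the gas phase, the change from B3LYP-D3(BJ)/def2-SVP to ωB97X-D/def2-SVP//B3LYP-D3(BJ)/def2-SVP raises the barrier, counted from the reactant at its lowest located minimum, by 5.5 kcal/mol.

B: Those are differences. What are the barriers themselves, in the same order?

A: Level after level on the same structures (the saddle point and the minima on both sides, from B3LYP-D3(BJ)/def2-SVP), the barrier in electronic energy above the reactant at its lowest located minimum in the gas phase reads 18.7 kcal/mol at B3LYP-D3(BJ)/def2-SVP, 20.3 kcal/mol at B3LYP/6-31G(d), 25.4 kcal/mol at M06-2X/6-31G(d), 20.5 kcal/mol at PBE0-D3(BJ)/def2-SVP and 24.2 kcal/mol at ωB97X-D/def2-SVP.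

B: Now the reaction energies, level by level in that order?

A: The calculation gives a 4.7 kcal/mol reaction energy between the separate, relaxed molecules of the two sides, in electronic energy at B3LYP-D3(BJ)/def2-SVP in the gas phase. Next comes a -2.5 kcal/mol reaction energy between the separate, relaxed molecules of the two sides, in electronic energy at B3LYP/6-31G(d)//B3LYP-D3(BJ)/def2-SVP in the gas phase. Then stands a 4.1 kcal/mol reaction energy between the separate, relaxed molecules of the two sides, in electronic energy at M06-2X/6-31G(d)//B3LYP-D3(BJ)/def2-SVP in the gas phase. The fourth level brings an 8.0 kcal/mol reaction energy between the separate, relaxed molecules of the two sides, in electronic energy at PBE0-D3(BJ)/def2-SVP//B3LYP-D3(BJ)/def2-SVP in the gas phase. The fifth brings a 3.4 kcal/mol reaction energy between the separate, relaxed molecules of the two sides, in electronic energy at ωB97X-D/def2-SVP//B3LYP-D3(BJ)/def2-SVP in the gas phase.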